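`C[C@H:3](c1ccc(Br)cc1)/[CH:9]=[CH:5]\[CH:6]=[CH2:1]`

Notes to self on this one saddle point. C3 carries a methyl group, a para-bromophenyl ring and H3, and its fourth bond goes to C9. From C9 the chain runs on through C5 and C6 to C1, a methylene end. As drawn, the chain has double bonds at C9-C5 and C6-C1, with a single bond between them. The hydrogen that moves therefore starts on the carbon with the aryl ring and the methyl group, at one end of the chain, and C1 stands at the other end.

The step as drawn: `C[C@H:3](c1ccc(Br)cc1)/[CH:9]=[CH:5]\[CH:6]=[CH2:1]>>C/[C:3](c1ccc(Br)cc1)=[CH:9]\[CH:5]=[CH:6]/[CH3:1]`

As drawn, from left to right, this step is a [1,5]-sigmatropic hydrogen shift.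

Reading the two sides against each other, H3-C3 breaks and H3-C1 forms. C3-C9 rises to a double bond, and so does C5-C6. C9-C5 drops to a single bond, and so does C6-C1. C1 ends up as a methyl group, and C3 ends up doubly bonded, still holding its ring and its methyl group.

The saddle point and the minima on both sides were optimised at B3LYP-D3(BJ)/def2-SVP. Every other level here is a single point on those geometries. Open questions for this step: what does going to another level do to the barrier, how high is the barrier at each level, and what does the reaction energy come to at each?

For the energies that come next, unless something else is named, barriers are counted from the reactant at its lowest located minimum and given in electronic energy, in the gas phase, at B3LYP-D3(BJ)/def2-SVP.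

Shifts first, taken level by level. With only the basis set swapped, set against B3LYP-D3(BJ)/def2-SVP, B3LYP-D3(BJ)/6-31G(d)//B3LYP-D3(BJ)/def2-SVP moves the barrier, counted from the reactant at its lowest located minimum, by 0.9 kcal/mol: the two values count as about the same; both barriers are in electronic energy in the gas phase. With the dispersion correction also gone, set against B3LYP-D3(BJ)/def2-SVP, B3LYP/6-31G(d)//B3LYP-D3(BJ)/def2-SVP raises the barrier, counted from the reactant at its lowest located minimum, by 2.6 kcal/mol; both barriers are in electronic energy in the gas phase. Keeping the basis set of the geometry and changing the functional, set against B3LYP-D3(BJ)/def2-SVP, ωB97X-D/def2-SVP//B3LYP-D3(BJ)/def2-SVP raises the barrier, counted from the reactant at its lowest located minimum, by 1.8 kcal/mol; both barriers are in electronic energy in the gas phase. Changing functional and basis set at once, set against B3LYP-D3(BJ)/def2-SVP, M06-2X/def2-TZVP//B3LYP-D3(BJ)/def2-SVP raises the barrier, counted from the reactant at its lowest located minimum, by 3.5 kcal/mol; both barriers are in electronic energy in the gas phase. The last level also changes both, and here set against B3LYP-D3(BJ)/def2-SVP, ωB97M-V/def2-TZVP//B3LYP-D3(BJ)/def2-SVP raises the barrier, counted from the reactant at its lowest located minimum, by 3.8 kcal/mol; both barriers are in electronic energy in the gas phase.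

Now the barriers themselves, in the same order. For H3 to travel from C3 to C1, the calculation gives a barrier that comes to 35.7 kcal/mol above the reactant at its lowest located minimum, in electronic energy at B3LYP-D3(BJ)/def2-SVP in the gas phase. The swapped basis set comes with a barrier that comes to 36.6 kcal/mol above the reactant at its lowest located minimum, in electronic energy at B3LYP-D3(BJ)/6-31G(d)//B3LYP-D3(BJ)/def2-SVP in the gas phase. Next in line stands a barrier that comes to 38.3 kcal/mol above the reactant at its lowest located minimum, in electronic energy at B3LYP/6-31G(d)//B3LYP-D3(BJ)/def2-SVP in the gas phase. The changed functional on the geometry's basis set has a barrier that comes to 37.5 kcal/mol above the reactant at its lowest located minimum, in electronic energy at ωB97X-D/def2-SVP//B3LYP-D3(BJ)/def2-SVP in the gas phase. The two levels with both changed close the list, one with a barrier that comes to 39.2 kcal/mol above the reactant at its lowest located minimum, in electronic energy at M06-2X/def2-TZVP//B3LYP-D3(BJ)/def2-SVP in the gas phase. The other has a barrier that comes to 39.5 kcal/mol above the reactant at its lowest located minimum, in electronic energy at ωB97M-V/def2-TZVP//B3LYP-D3(BJ)/def2-SVP in the gas phase.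

Now the other end of the path, where the methyl group at C1 and the new double bond at C3 are in place. The geometry's own level comes with a -7.5 kcal/mol reaction energy between the reactant and the product, each at its lowest located minimum, in electronic energy at B3LYP-D3(BJ)/def2-SVP in the gas phase. The swapped basis set has a -7.9 kcal/mol reaction energy between the reactant and the product, each at its lowest located minimum, in electronic energy at B3LYP-D3(BJ)/6-31G(d)//B3LYP-D3(BJ)/def2-SVP in the gas phase. Next comes a -8.7 kcal/mol reaction energy between the reactant and the product, each at its lowest located minimum, in electronic energy at B3LYP/6-31G(d)//B3LYP-D3(BJ)/def2-SVP in the gas phase. The changed functional on the geometry's basis set has a -5.9 kcal/mol reaction energy between the reactant and the product, each at its lowest located minimum, in electronic energy at ωB97X-D/def2-SVP//B3LYP-D3(BJ)/def2-SVP in the gas phase. The two levels with both changed give a -5.6 kcal/mol reaction energy between the reactant and the product, each at its lowest located minimum, in electronic energy at M06-2X/def2-TZVP//B3LYP-D3(BJ)/def2-SVP in the gas phase and a -4.7 kcal/mol reaction energy between the reactant and the product, each at its lowest located minimum, in electronic energy at ωB97M-V/def2-TZVP//B3LYP-D3(BJ)/def2-SVP in the gas phase.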